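Which bonds have to be made and broken, and between which labelled atoms? Read them off the reaction: `C=[C:3](C)[CH2:9][C:6](=O)[NH2:2]>>O=[C:6]=[CH2:9].C=[C:3](C)[NH2:2]`. This step is classed by the bonds that change in it: a carbon-nitrogen bond forms, a carbon-carbon bond breaks, a carbon-nitrogen bond breaks and a carbon-carbon single bond becomes a double bond; the other members are steps that start from one molecule, taken from two public data sets and computed anew, that share this pattern. The class takes in which changing bonds share an atom and leaves out all else in a structure; in size the members go up to 10 non-hydrogen atoms.

Now put the labels on those changes for yourself. C3-N2 forms, C9-C3 breaks, C6-N2 breaks, and C9-C6 rises to a double bond. What are you starting from? It is a primary amide. C6 is the carbonyl carbon, bearing its oxygen and the nitrogen N2, which carries two hydrogens. C6 is joined to the methylene carbon C9, and C9 is joined to C3. C3 is an alkene carbon: it bears a methyl group and has a double bond to a terminal methylene. What do you get from this one molecule? You get two. One is a ketene, in which C6 has double bonds to its oxygen and to C9. The other is an enamine, in which C3 now bears the amino group in place of C9. And where are the reacting atoms at the saddle point? You find C3, N2, C6 and C9 in a ring of four atoms.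

Both barriers are electronic energies in the gas phase, counted from the minimum at the reactant end of the path, on geometries from B3LYP-D3(BJ)/def2-SVP. This step's barrier is 95.0 kcal/mol at M06-2X/def2-TZVP and 94.9 kcal/mol at ωB97M-V/def2-TZVP: it moves by -0.1 kcal/mol. The class's own record, 419 steps computed alike: a median move of +0.1 kcal/mol, eight of ten from -1.2 kcal/mol to +1.2 kcal/mol: this step lies inside that span. In the median the class hardly moves, by +0.1 kcal/mol: what matters is the allowance; the barrier at ωB97M-V/def2-TZVP of a next step computed alike is estimated by its barrier at M06-2X/def2-TZVP with the class's median added, give or take 1.3 kcal/mol: it held in eight of ten or more of these steps. This step's own two misses: 0.1 kcal/mol with nothing added, 0.2 kcal/mol with the median added (95.1 kcal/mol against 94.9 kcal/mol); the second is within the allowance; here the barrier at M06-2X/def2-TZVP taken as it is lies nearer than the sum. This step is itself among the 419 steps counted.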